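`CC(=O)O[C:4]([CH:7]=[CH2:2])=[CH2:1].c1coc(C[CH:9]=[O:5])c1`

With the group on C4 of the diene changed from acetoxy to bromo, what happens to the barrier of the ring closure with the aldehyde, and to the transition state at the top of it?

The acetoxy member is drawn, with its reacting atoms labelled, as `CC(=O)O[C:4]([CH:7]=[CH2:2])=[CH2:1].c1coc(C[CH:9]=[O:5])c1>>CC(=O)O[C:4]1=[CH:7][CH2:2][O:5][C@H:9](Cc2ccco2)[CH2:1]1`. The bromo member is the same reaction with the other group on C4: `Br[C:4]([CH:7]=[CH2:2])=[CH2:1].c1coc(C[CH:9]=[O:5])c1>>Br[C:4]1=[CH:7][CH2:2][O:5][C@@H:9](Cc2ccco2)[CH2:1]1`.

What has to happen in these drawings? Two bonds form, C1-C9 and C2-O5, and a ring of six atoms closes: C1, C4, C7, C2, O5 and C9. C1-C4 drops to a single bond, C7-C2 drops to a single bond, C9-O5 drops to a single bond, and C4-C7 rises to a double bond.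

Where does the varied group sit? C4 takes part in neither new bond. It is bonded directly to C1, an atom that gains a bond, and it reaches C2 through C7.

Two questions are open. Does the change of group touch the barrier, and by how much? And do C1-C9 and C2-O5 look any different at the transition state of the two members?

Take the barrier. The level is ωB97M-V/def2-TZVP//B3LYP-D3(BJ)/def2-SVP in the gas phase, the energies are given in electronic energy and a barrier is counted from the separated molecules, unless something else is named. With that settled, the two groups can be set side by side: going from the bromo member to the acetoxy member lowers the barrier in electronic energy above the separated molecules at ωB97M-V/def2-TZVP//B3LYP-D3(BJ)/def2-SVP in the gas phase by 1.2 kcal/mol, from 23.6 kcal/mol to 22.4 kcal/mol.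

Now the transition state of each member. The new bond that starts at the neighbour of C4 is C1-C9, and the question there is its length. At the other end of the diene lies C2, with the new bond C2-O5, and the question there is the same. One more question covers both bonds: how much of their change in bond order have they made, and how evenly? The bond orders are of Wiberg's kind, in the IAO basis, at B3LYP-D3(BJ)/def2-SVP. The two members are about the same in the C1-C9 distance, the C2-O5 distance, the mean share of their change in bond order that the two forming bonds have made and the synchronicity, all at the transition state.

Where along the path does each saddle point lie? The transition state is central in both members.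

Where does the step end, once the ring is closed and C4-C7 is the double bond of each product? The reaction energy in electronic energy between the separate, relaxed molecules of the two sides at ωB97M-V/def2-TZVP//B3LYP-D3(BJ)/def2-SVP in the gas phase for the bromo member, -31.0 kcal/mol, and that for the acetoxy member, -31.3 kcal/mol, are about the same.

How far does the effect on the barrier hang on the method used for the energies? For the geometry's own method, the barrier in electronic energy above the separated molecules at B3LYP-D3(BJ)/def2-SVP in the gas phase for the bromo member, 17.9 kcal/mol, and that for the acetoxy member, 17.3 kcal/mol, are about the same. The members are compared by their exo transition states, and the endo ones are left out.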